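Start with the ring of atoms in which the bonds change, and read it off the reaction as drawn: `Cl[C:8]([CH:9]=[CH2:7])=[CH2:2].Fc1ccc(C[CH:3]=[O:1])cc1>>Fc1ccc(C[C@@H:3]2[CH2:2][C:8](Cl)=[CH:9][CH2:7][O:1]2)cc1`. In one molecule C2 is doubly bonded to C8, which bears the chlorine, and C8 is joined to C9, which is doubly bonded to C7. In the other, C3 is doubly bonded to O1, and C3 carries a methylene group linked to a fluorinated benzene ring.

The step drawn here, read from left to right, is a hetero-Diels-Alder reaction of a diene with a heterodienophile.

What do you find at the saddle point? The reacting atoms form a ring of six, C2, C8, C9, C7, O1 and C3, and the shape is endo. Which bonds change? Two bonds form, C2-C3 and C7-O1. C3-O1, C2-C8 and C9-C7 each drop to a single bond, and C8-C9 rises to a double bond.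

Now your open questions. How high is the barrier, and what is the reaction energy? And what does each level of theory give for this one saddle point?

Take the level of the geometries as your starting point. The level is B3LYP-D3(BJ)/def2-SVP in the gas phase, the energies are given in electronic energy and a barrier is counted from the separated molecules, unless something else is named. The saddle point and the minima on both sides were optimised at exactly this level, and every other level you meet here is a single point on those geometries. For the climb to the saddle point, the calculation gives a barrier of 16.8 kcal/mol at B3LYP-D3(BJ)/def2-SVP in the gas phase, in electronic energy, above the separated molecules. Between the two ends of the step you then have a reaction energy of -29.4 kcal/mol at B3LYP-D3(BJ)/def2-SVP in the gas phase, in electronic energy, between the separate, relaxed molecules of the two sides.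

Next take B3LYP-D3(BJ)/6-31G(d), on those same geometries. What barrier do you get? The answer is a barrier of 16.7 kcal/mol at B3LYP-D3(BJ)/6-31G(d)//B3LYP-D3(BJ)/def2-SVP in the gas phase, in electronic energy, above the separated molecules. The step as a whole comes out with a reaction energy of -29.8 kcal/mol at B3LYP-D3(BJ)/6-31G(d)//B3LYP-D3(BJ)/def2-SVP in the gas phase, in electronic energy, between the separate, relaxed molecules of the two sides. With B3LYP-D3(BJ)/def2-SVP as the reference, B3LYP-D3(BJ)/6-31G(d)//B3LYP-D3(BJ)/def2-SVP moves the barrier, counted from the separated molecules, by no more than 0.1 kcal/mol, in electronic energy in the gas phase: the two values count as about the same.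

Now turn to a third level, ωB97M-V/def2-TZVP, again on those geometries. How high is the barrier there? This time you get a barrier of 23.3 kcal/mol at ωB97M-V/def2-TZVP//B3LYP-D3(BJ)/def2-SVP in the gas phase, in electronic energy, above the separated molecules. For the step as a whole, the computed value is a reaction energy of -29.8 kcal/mol at ωB97M-V/def2-TZVP//B3LYP-D3(BJ)/def2-SVP in the gas phase, in electronic energy, between the separate, relaxed molecules of the two sides. With B3LYP-D3(BJ)/def2-SVP as the reference, ωB97M-V/def2-TZVP//B3LYP-D3(BJ)/def2-SVP gives a barrier, counted from the separated molecules, that is 6.5 kcal/mol higher, in electronic energy in the gas phase.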